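`[BH3-:9][NH3+:4].C/[N:1]=[CH:2]/c1ccccc1Cl>>[BH2:9][NH2:4].C[NH:1][CH2:2]c1ccccc1Cl`

`[BH3-:9][NH3+:4].C/[CH:2]=[N:1]/C>>[BH2:9][NH2:4].C[CH2:2][NH:1]C`

Taken from left to right as drawn, the one reaction is a transfer of two hydrogens from an amine borane to an imine and so is the other.

One group separates the two imines: on C2, the 2-chlorophenyl member carries a 2-chlorophenyl ring, and the methyl member carries a methyl group. On the left-hand side of each reaction stand the amine borane, with three hydrogens on B9, three on N4 and a formal charge on each of these two atoms, and the imine, with a methyl group on N1 and a double bond C2-N1. On the right-hand side stand two neutral molecules. One is a boron-nitrogen molecule with two hydrogens on B9 and two on N4. The other is a secondary amine, with the former H4 on N1 and the former H9 on C2. In both members, H4-N1 and H9-C2 are the two new bonds, and H4-N4 and B9-H9 are the two bonds that are gone. C2-N1 drops to a single bond. The changed group stands directly on C2, an atom whose bonds change, on the left-hand side and on the right-hand side, and so it is next to N1. In the 2-chlorophenyl member, the chlorine stands further off, on the ring carbon next to the one bonded to C2.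

Two reaction energies within 1.0 kcal/mol of each other are too close to call; otherwise the more negative one is named as the lower; a reaction energy is, for both members, the difference between the separate, relaxed molecules of the two sides, left-hand side subtracted from right-hand side; the reaction energies compared are electronic ones, for the gas phase; the four numbers rest on the structures optimised at B3LYP-D3(BJ)/def2-SVP.

The 2-chlorophenyl member's reaction energy at B3LYP/def2-SVP amounts to -23.6 kcal/mol, the methyl member's to -26.3 kcal/mol: the methyl member is lower in reaction energy by 2.7 kcal/mol.

At B3LYP-D3(BJ)/def2-SVP the 2-chlorophenyl member shows a reaction energy of -24.7 kcal/mol, the methyl member one of -26.5 kcal/mol: the methyl member is lower in reaction energy by 1.8 kcal/mol.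

The methyl member's reaction energy less the 2-chlorophenyl member's equals the energy of an exchange on paper, in which the methyl member's reaction runs forwards and the 2-chlorophenyl member's backwards.

The shifts from B3LYP/def2-SVP to B3LYP-D3(BJ)/def2-SVP are -1.1 kcal/mol (the 2-chlorophenyl member) and -0.2 kcal/mol (the methyl member); the difference reads -2.7 kcal/mol at B3LYP/def2-SVP and -1.8 kcal/mol at B3LYP-D3(BJ)/def2-SVP and so changes by 0.9 kcal/mol.

The count for this class covers 151 pairs built from 125 reactions: the median sizes are 0.3 kcal/mol for the shift of a reaction energy and 0.2 kcal/mol for the change of a difference; in eight pairs out of ten the change stays at 0.7 kcal/mol or less; a lower member is named at B3LYP/def2-SVP in 97 pairs; at B3LYP-D3(BJ)/def2-SVP that member stays lower in 89, gives way in none, and the call is too close in 8; this pair is part of that count.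

Looking ahead to the next pair of this class, the difference at B3LYP/def2-SVP is kept as the estimate at B3LYP-D3(BJ)/def2-SVP, with 0.7 kcal/mol either way covering eight cases out of ten; the lower member stays the lower in 89 of 97 pairs that can be ranked; single reaction energies are shifted more, but less than twice as much: 0.3 kcal/mol against 0.2 kcal/mol in the median; the counts compare one setting with the other and give no verdict on either level.

Held against that rule, this pair's difference changes by 0.9 kcal/mol, outside the rule's 0.7 kcal/mol; the methyl member stays the lower member, at B3LYP/def2-SVP and at B3LYP-D3(BJ)/def2-SVP.

How often such an estimate holds was counted on some computed cases of the class; for further cases it may hold less often.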